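The drawing `[O:2]=[CH2:5].N#[C:4][O:6]C(N)=O>>N#[C:4][O:2][CH2:5][O:6]C(N)=O` puts two groups on one oxygen, O6: a cyano group through its carbon C4, and a carbamoyl group through its carbonyl carbon; the other reacting carbon, C5, bears two hydrogens and a doubly bonded oxygen, O2. A class here gathers steps in which the same bonds change; in this step two carbon-oxygen bonds form, a carbon-oxygen bond breaks and a carbon-oxygen double bond becomes a single bond; its fellow members are steps that start from two molecules, from a public data set, recomputed here. The class takes in which changing bonds share an atom and leaves out all else in a structure; in size the members go up to 10 non-hydrogen atoms. One partner is formaldehyde, in which O2 bears nothing beyond C5. The other partner is built around O6, which links the two carbons of its groups and carries no hydrogen. C4 has two neighbours, O6 and the nitrogen to which it is triple-bonded. The carbonyl carbon next to O6 also bears a doubly bonded oxygen and an amino nitrogen with two hydrogens. Four atoms take part in the bond changes: O2, C4, C5 and O6. C5-O6 forms and O6-C4 breaks. O2-C4 forms, and C5-O2 drops to a single bond. At the saddle point the reacting atoms form a ring of four atoms. The product, `N#[C:4][O:2][CH2:5][O:6]C(N)=O`, has C5 as a methylene link between O2 and O6, and the cyano group now stands on O2. Both barriers are electronic energies in the gas phase, counted from the separated molecules, on geometries from B3LYP-D3(BJ)/def2-SVP. From B3LYP/def2-SVP to B3LYP-D3(BJ)/def2-SVP this step's barrier goes from 48.9 kcal/mol to 45.2 kcal/mol: by -3.7 kcal/mol. The 102 steps of its class computed alike show -4.5 kcal/mol in the median for that change, eight of ten between -6.0 kcal/mol and -3.7 kcal/mol: this step lies at the upper edge of that span. Add the class's median to a barrier at B3LYP/def2-SVP: in eight of ten or more of these steps the sum lay within 1.5 kcal/mol of the barrier at B3LYP-D3(BJ)/def2-SVP; on a next step of the class allow for as much. If nothing is added, this step's barrier at B3LYP/def2-SVP is 3.7 kcal/mol off the one at B3LYP-D3(BJ)/def2-SVP; the class's median added gives a sum of 44.4 kcal/mol, 0.8 kcal/mol away: within the allowance. This step belongs to the 102 steps counted.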